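`C[C:6](N)=[C:4](C)C.C[C:3](N)=[O:8]`

What barrier does it take for C3-C4 and O8-C6 to form and for C6-C4 and C3-O8 to drop to single bonds in `C[C:6](N)=[C:4](C)C.C[C:3](N)=[O:8]>>C[C:3]1(N)[O:8][C:6](C)(N)[C:4]1(C)C`, and what margin does that barrier call for on a further step with the same bond changes?

The bonds that change in this step: a carbon-carbon bond forms, a carbon-oxygen bond forms, a carbon-carbon double bond becomes a single bond and a carbon-oxygen double bond becomes a single bond; the members of its class, steps that start from two molecules, drawn from a public data set and recomputed here, share this pattern. For the class it counts which bonds change and which of them share an atom, nothing else in the molecules; no member has more than 10 non-hydrogen atoms.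

The first molecule, `C[C:6](N)=[C:4](C)C`, is an enamine with four substituents on its double bond. C6 carries a methyl group and an amino group, C4 carries two methyl groups, and neither C6 nor C4 bears a hydrogen. The second molecule, `C[C:3](N)=[O:8]`, is acetamide. Its C3 carries a methyl group and an amino group and is doubly bonded to O8, which has no other neighbour. Both molecules are neutral, and no atom of either is drawn with a formal charge. Each molecule brings one double bond to the step, and in each of the two double bonds one carbon bears an amino group and a methyl group.

C3-C4 forms between the amide carbon and the enamine carbon with two methyl groups. O8-C6 forms between the amide oxygen and the enamine carbon with the amino group. At the saddle point the reacting atoms make up a ring of four atoms.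

The product, `C[C:3]1(N)[O:8][C:6](C)(N)[C:4]1(C)C`, is an oxetane, and what is new in it is a ring of three carbons and one oxygen. C3 and C6 now each bear a methyl group, an amino group, the ring oxygen and a ring carbon, and C4 bears two methyl groups and two ring carbons.

One level throughout, B3LYP-D3(BJ)/def2-SVP, geometries and harmonic frequencies included; 298.15 K, ideal gases at 1 atm each; in this class two molecules meet at the saddle point; each barrier is taken from the separated molecules. Three terms lead from the electronic barrier to the free energy of activation: zero-point energy, thermal enthalpy, and minus the temperature times the entropy, each as a change. A correction of +17.7 kcal/mol leads from this step's barrier of 39.1 kcal/mol in electronic energy to 56.8 kcal/mol in free energy. +17.4 kcal/mol is the entropy term by itself: where two molecules moved and turned freely, one unit does so at the saddle point, and the rest has become vibration. In the 181 steps counted for this class the median correction is +13.7 kcal/mol, four in five from +12.1 kcal/mol to +15.3 kcal/mol; this step's correction lies over that range. For a further step of the class: its electronic barrier plus 13.7 kcal/mol, margin 1.6 kcal/mol: enough in at least four of five counted steps. Applied here the rule yields 52.8 kcal/mol, the calculation 56.8 kcal/mol; that leaves 4.0 kcal/mol, which is outside the margin.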